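`O=[C:5]1[CH:8]=[C:4](O)[CH2:2]1`

On the four-membered carbocycle, C5 carries the ketone oxygen, C4 carries a hydroxyl group, and C2, which stands between those two carbons, is a methylene: `O=[C:5]1[CH:8]=[C:4](O)[CH2:2]1>>O=[C:5]=[CH:8][C:4](O)=[CH2:2]`. In this step a carbon-carbon bond breaks, two carbon-carbon single bonds become double bonds and a carbon-carbon double bond becomes a single bond; the steps of its class, steps that start from one molecule, taken from a public data set and computed anew, all share this pattern of bonds between the same elements. The sorting looks at the changing bonds and at which of them share an atom, at nothing beyond in the molecule; the members hold up to 10 non-hydrogen atoms. The starting molecule is a hydroxycyclobutenone. Round its ring from the carbonyl carbon C5: C8 bears one hydrogen and is double-bonded to C4, and C4 bears the hydroxyl group and is singly bonded to C2, whose other single bond runs to C5. Both ring neighbours of C5 are carbon, and the oxygen on C5 stands outside the ring. C2-C5 breaks, which opens the ring between the methylene carbon and the carbonyl carbon. C4-C8 drops to a single bond. C2-C4 rises to a double bond. C5-C8 rises to a double bond. At the transition state, C2, C4, C8 and C5 form a ring of four atoms. The product is an open chain of four carbons, a hydroxy-substituted vinylketene: C5 now bears its oxygen and C8 through two double bonds, and C2 is a terminal methylene end on C4. Measured from the minimum at the reactant end of the path, the two barriers share one level, B3LYP-D3(BJ)/def2-SVP in the gas phase, which also gave geometries and harmonic frequencies; in this class one molecule passes through the saddle point. The energy that vibrations keep at absolute zero, the zero-point energy, differs between starting point and saddle point: that difference is added to the electronic barrier. This step's barrier goes from 21.5 kcal/mol in electronic energy to 19.9 kcal/mol with zero-point energy: by -1.6 kcal/mol. Among 35 steps of this class the correction runs from -2.1 kcal/mol to -1.2 kcal/mol in four cases of five, with -1.6 kcal/mol as its median; the step told here lies inside that range. A margin of 0.5 kcal/mol around the electronic barrier less 1.6 kcal/mol took in at least four in five of these steps: keep it for a further step. Here: 19.9 kcal/mol with the median correction, 19.9 kcal/mol by the calculation: 0.0 kcal/mol apart, inside the margin.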